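`CC[C:2](CC)([CH2:4]C(=O)C(F)(F)F)[Se@:3](C)=[O:8]>>CC[C:2](CC)=[CH:4]C(=O)C(F)(F)F.C[Se:3][OH:8]`

`CC[C:2](CC)([CH2:4]C(C)=O)[Se@@:3](C)=[O:8]>>CC[C:2](CC)=[CH:4]C(C)=O.C[Se:3][OH:8]`

The two reactions drawn here belong to one class: read from left to right, each is a selenoxide syn elimination.

Only change between the two drawings: the ketone carbonyl on C4 carries a trifluoromethyl group in the trifluoroacetyl member and a methyl group in the acetyl member. The varied group stands directly on C4, a reacting atom, and the carbon bearing the fluorines or the three methyl hydrogens is two bonds from C4. The rest of each reactant is shared. C2 is a quaternary carbon with four single bonds: two ethyl groups, Se3 and C4. Se3 carries a methyl group and O8, drawn with a double bond to selenium. C4 is a methylene carbon between C2 and the carbonyl carbon, and H4 is one of its two hydrogens. For both members the drawn change is this: H4-O8 forms, H4-C4 breaks and C2-Se3 breaks, all in the same step, and C4-C2 rises to a double bond. The carbonyl bond and the bond from C4 to the carbonyl carbon are drawn alike on both sides. Each reaction gives two products. One is an unsaturated ketone, with the two ethyl groups on C2 and the varied carbonyl group on C4, these two carbons now joined by the new double bond. The other is the same molecule for both members: Se3 holds its methyl group and a single bond to O8, and O8 holds the former H4.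

The level B3LYP-D3(BJ)/def2-SVP and the gas phase apply to every barrier here; the two barriers have the same kind of zero: the reactant at its lowest located minimum; at 1.0 kcal/mol or less a gap counts as too close to call; both kinds of energy rest on the geometries computed at B3LYP-D3(BJ)/def2-SVP, and the harmonic frequencies are computed there too; the free energies are for 298.15 K, each molecule taken as an ideal gas at 1 atm.

In electronic energy the barrier is 8.8 kcal/mol for the trifluoroacetyl member and 11.8 kcal/mol for the acetyl member: the trifluoroacetyl member has the lower barrier, by 3.0 kcal/mol.

For the trifluoroacetyl member the barrier in free energy is 4.0 kcal/mol, for the acetyl member it is 8.1 kcal/mol; between the two lies a gap of 4.1 kcal/mol, the trifluoroacetyl member being the lower.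

Between electronic energy and free energy the two barriers move by -4.8 kcal/mol (the trifluoroacetyl member) and -3.7 kcal/mol (the acetyl member); with its sign, as the acetyl member's barrier less the trifluoroacetyl member's, the gap reads +3.0 kcal/mol and then +4.1 kcal/mol: a move of 1.1 kcal/mol.

For the 76 pairs counted in this class, which 74 reactions make up, the same change of the kind of energy moves a barrier by 3.9 kcal/mol in the median and a pair's gap by 0.4 kcal/mol, sizes without sign; eight of ten gaps move by 0.9 kcal/mol or less; of the 50 pairs whose gap is called in electronic energy, the order in free energy is the same in 40, the reverse in 1 and too close to call in 9; this pair is among those counted.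

Where a further pair of the class comes in, take the gap in electronic energy as the estimate of the gap in free energy, usually to within 0.9 kcal/mol; a barrier by itself moves by 3.9 kcal/mol in the median, at least twice as far as a gap (0.4 kcal/mol); none of these numbers says how accurate the harmonic treatment is.

This pair's gap moves by 1.1 kcal/mol, beyond the allowance of 0.9 kcal/mol; and the order stands: the lower barrier is the trifluoroacetyl member's in electronic energy and in free energy.

How often such an estimate holds was counted on some computed cases of the class; for further cases it may hold less often.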